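I begin at the reactant end of the path, where every bond stands as drawn. The reaction is `COCC(=O)[N:7]1[CH:4]=[CH:6][CH2:2]1>>COCC(=O)/[N:7]=[CH:4]/[CH:6]=[CH2:2]`. As drawn, from left to right, this step is a ring opening of N-acyl-2-azetines to N-acyl-1-azadienes.

I take the left side first. It holds a ring of four atoms: N7, C4, C6 and C2. N7 is bonded to C4 and to C2 inside the ring, and it carries the acyl group outside the ring. That group is a carbonyl carbon joined to a methylene that bears a methoxy group. C4 and C6 share the double bond of the ring, and each has one hydrogen. C2 is a methylene, bonded to C6 and to N7.

Now the right side. The ring is gone, and the four atoms form an open chain in the order N7, C4, C6, C2. N7 still carries the acyl group. N7 is double-bonded to C4, C6 is double-bonded to C2, and C2 is now a methylene end.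

Set side by side, the drawings tell me what must change. N7-C2 breaks. It is the one bond drawn to break, and no bond is drawn to form. N7-C4 rises to a double bond. C6-C2 rises to a double bond. C4-C6 drops to a single bond.

Before I follow the path, I fix my terms. The level is B3LYP-D3(BJ)/def2-SVP in the gas phase, the energies are given in electronic energy and a barrier is counted from the minimum at the reactant end of the path, unless something else is named. By bond order is meant the Wiberg bond order in the IAO basis.

I look at N7 and C2 now. At 2% of the stretch of the path in which the bonds change, the electronic energy at B3LYP-D3(BJ)/def2-SVP in the gas phase is 11.2 kcal/mol above the minimum at the reactant end of the path, with N7-C2 at 1.62 Å (bond order 0.91).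

Where does the transition state lie? 56% of the stretch of the path in which the bonds change lies before the transition state.

How high does it stand? The climb comes out as a 35.8 kcal/mol barrier at B3LYP-D3(BJ)/def2-SVP in the gas phase, in electronic energy, above the minimum at the reactant end of the path. Beside it stands a 37.2 kcal/mol barrier at ωB97M-V/def2-TZVP//B3LYP-D3(BJ)/def2-SVP in the gas phase, in electronic energy, above the minimum at the reactant end of the path.

How far has the bond change come there? Judged by how far the bond change has come at the transition state, 47% (under 40% early, over 60% late), the transition state is central; the per cent of the stretch says where it lies on the way, which is another measure.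

And N7-C2, where on the stretch does it reach the middle of its change? N7-C2 has made half of its change by 58% of the stretch of the path in which the bonds change. Along the path the bonds change in one stage.

I look at N7-C2 once more. At 73% of the stretch of the path in which the bonds change, the electronic energy at B3LYP-D3(BJ)/def2-SVP in the gas phase is 32.0 kcal/mol above the minimum at the reactant end of the path, with N7-C2 at 2.17 Å (bond order 0.34).

The path goes on beyond the point at 73% of that stretch: the energy there is still 39.9 kcal/mol above the minimum at the product end of the path. The calculation gives a reaction energy of -7.9 kcal/mol at B3LYP-D3(BJ)/def2-SVP in the gas phase, in electronic energy, between the minima at the two ends of the path.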